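What does it do to a ring contraction when the carbon that receives the new bond carries a hydroxy group in place of a methyl group?

The two cases are `C[c:9]1[n:3][nH][c:8](C)[c:6]1C>>C[C:9]1=[C:6](C)[C@:8]2(C)N[N:3]12` and `C[c:9]1[n:3][nH][c:8](O)[c:6]1C>>C[C:9]1=[C:6](C)[C:8]2(O)N[N:3]12`. In each, a five-membered ring with two adjacent nitrogen atoms is converted into a bicyclic product. C8-N3 forms across the ring, and this closes a ring of three atoms that holds C8, N3 and the nitrogen atom bearing hydrogen. The methyl groups on C9 and C6 are common to both members. The single difference lies on C8, an atom that takes on a bond in this step: a methyl group in `Cc1n[nH]c(C)c1C`, a hydroxy group in `Cc1n[nH]c(O)c1C`. The varied group therefore sits directly at one end of the new bond.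

Three things are open. How high is each barrier? How far apart are C8 and N3 at each saddle point? Where does each step end in energy?

For the energies a convention is needed: unless something else is named, an energy here is an electronic energy at ωB97M-V/def2-TZVP on geometries from B3LYP-D3(BJ)/def2-SVP in the gas phase, and a barrier is counted from the minimum at the reactant end of the path. The calculation gives the effect of the exchange directly: from the methyl member to the hydroxy member the barrier in electronic energy above the minimum at the reactant end of the path at ωB97M-V/def2-TZVP//B3LYP-D3(BJ)/def2-SVP in the gas phase goes down by 13.3 kcal/mol, from 101.6 kcal/mol to 88.3 kcal/mol.

C8-N3 is the bond to ask about at the transition state. The varied group stands on one of its two atoms. According to the calculation, C8-N3 at the transition state of the hydroxy member, 1.83 Å, is shorter than that bond at the transition state of the methyl member, 1.91 Å.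

The position of each saddle point along its path rests on how far the bonds have changed, and here the bond orders are of Wiberg's kind, in the IAO basis, at B3LYP-D3(BJ)/def2-SVP. By that reckoning, the transition state of the methyl member is early, whereas the transition state of the hydroxy member is central.

The end of the step is the next point of comparison, and the calculation finds that the reaction energy in electronic energy between the minima at the two ends of the path at ωB97M-V/def2-TZVP//B3LYP-D3(BJ)/def2-SVP in the gas phase for the methyl member, 74.3 kcal/mol, is higher than that for the hydroxy member, 71.2 kcal/mol.

What remains is the link within the pair. Does the C8-N3 distance at the transition state go along with the barrier here?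

In this pair the lower barrier in electronic energy above the minimum at the reactant end of the path at ωB97M-V/def2-TZVP//B3LYP-D3(BJ)/def2-SVP in the gas phase goes with the shorter C8-N3 distance at the transition state.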